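On seeing the structures the forecaster thought of the step run backwards. In that direction a divalent carbon would insert into a neighbouring carbon-hydrogen bond and close a three-membered ring. The forecaster reasoned that such a closure should cost next to nothing and should release much energy. Read forward, the forecaster concluded that the step should be strongly uphill and that its transition state should lie close to the product, hence late.

What do the drawn structures themselves say? The reactant `C1=N[C@H:4]2C[C@H:3]2[O:7]1` holds a three-membered ring fused to a five-membered ring, and C3 carries both H3 and O7. In the product `C1=N[CH2:4]C[C-:3]=[O+:7]1` the ring has six atoms. C3-C4 breaks, C3-H3 breaks, and C4-H3 forms, which leaves C3 with two neighbours and a formal negative charge beside a formally positive O7. The three reacting atoms C3, C4 and H3 make up a ring of three at the transition state.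

How high should the climb be? The forecaster argued that opening the small ring should give something back. It reasoned that a lone pair on O7 should steady the divalent C3. The forecaster held that making such a carbon would still be costly, and it expected the barrier to stand only a little above the product. What of the hydrogen? Since the transition state was expected to be late, the forecaster pictured H3 as close to transferred. The new bond to C4 should then be only slightly stretched, and the old bond to C3 should be clearly elongated.

What has to be known to test this? The geometry comes up for inspection at the outset. At the saddle point the calculation gives 1.28 Å for C4-H3 and 1.48 Å for C3-H3 and 1.98 Å for C3-C4 at the transition state. These lengths need reference values. The calculation places C3-H3 at 1.09 Å at the reactant end of the path and C3-C4 at 1.53 Å. The new bond ends as C4-H3 at 1.11 Å at the product end of the path.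

Lengths alone do not tell how much bonding is left, and for that a definition is needed: the bond orders are of Wiberg's kind, in the IAO basis and the charges are IAO charges, at B3LYP-D3(BJ)/def2-SVP. With it the calculation gives C4-H3 with a bond order of 0.54 at the transition state, C3-H3 with a bond order of 0.37 and C3-C4 with a bond order of 0.35. The bond to oxygen appears as C3-O7 with a bond order of 1.10. How far along is the whole change? By the calculation, the three forming and breaking bonds have made 61% of their change in bond order on average. Do the bonds move in separate phases? The calculation finds that along the path the bonds change in one stage, with a synchronicity of 0.97 at the transition state.

Now the energies, and a convention must stand in front of them: barriers are counted from the minimum at the reactant end of the path; unless something else is named they are given in electronic energy, in the gas phase, at M06-2X/def2-TZVP//B3LYP-D3(BJ)/def2-SVP. The calculation gives a barrier of 64.0 kcal/mol in electronic energy above the minimum at the reactant end of the path at M06-2X/def2-TZVP//B3LYP-D3(BJ)/def2-SVP in the gas phase. For the step from end to end it gives a reaction energy of 44.9 kcal/mol in electronic energy between the minima at the two ends of the path at M06-2X/def2-TZVP//B3LYP-D3(BJ)/def2-SVP in the gas phase. At this level the transition state stands further above the product, and the reverse closure thus costs more, than the forecaster expected.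

The guesses can now be taken one at a time. On the height of the climb, the blind forecast of 58.0 kcal/mol for the barrier in electronic energy above the minimum at the reactant end of the path at M06-2X/def2-TZVP//B3LYP-D3(BJ)/def2-SVP in the gas phase came out 6.0 kcal/mol too low. On where the saddle point lies, the blind forecast that the transition state would be late holds: the transition state is late. On the new bond to hydrogen, the blind forecast of 1.20 Å for C4-H3 at the transition state came out 0.08 Å too short, which counts as a hit. On the old one, the forecast of 1.45 Å for C3-H3 came out 0.03 Å too short, which counts as a hit.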